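Start with what is drawn. In `C[Si](C)(C)[C@H:5]([O:8][CH:6]=[CH2:2])[CH:1]=[CH2:3]` the carbon C5 carries three things: a trimethylsilyl group, the ether oxygen O8, and a vinyl group made of C1 and C3. On its other side O8 is bonded to C6, which is doubly bonded to the methylene end C2. The product `C[Si](C)(C)/[CH:5]=[CH:1]/[CH2:3][CH2:2][CH:6]=[O:8]` is an open-chain aldehyde with the silyl group on a carbon-carbon double bond.

Which bonds must change? C2-C3 forms and O8-C5 breaks. C6-O8 rises to a double bond, and so does C5-C1. C2-C6 drops to a single bond, and so does C1-C3. The six atoms O8, C6, C2, C3, C1 and C5 make up a ring at the transition state, and the calculation finds it as a chair.

What would one expect from the structures alone? The forecaster reasoned that the silyl group on the carbon losing its oxygen should ease that cleavage. It reasoned that the emerging vinylsilane would help in the same direction. The oxygen-carbon bond was therefore expected to change ahead of the new carbon-carbon bond. The forecaster judged that the reaction should release energy, so that the transition state would not be late, and it guessed a central one. It reasoned that the silyl group should take something off the barrier of the unsubstituted rearrangement. It expected a single stage with no intermediate.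

Two conventions are needed for the walk along the path. For the energies, what follows is electronic energy at B3LYP-D3(BJ)/def2-SVP in the gas phase wherever nothing else is named, with each barrier counted from the minimum at the reactant end of the path. For the bonds, by bond order is meant the Wiberg bond order in the IAO basis, by charge the IAO charge.

Where do the two sigma bonds stand near the reactant end? The calculation gives that at 24% of the stretch of the path in which the bonds change the electronic energy at B3LYP-D3(BJ)/def2-SVP in the gas phase is 19.4 kcal/mol above the minimum at the reactant end of the path, with C2-C3 at 2.64 Å (bond order 0.11), O8-C5 at 1.73 Å (0.67).

Where is the top? According to the calculation, the transition state lies at 41% of the stretch of the path in which the bonds change. On the position: the blind forecast that the transition state would be central does not hold: judged by how far the bond changes have come, the transition state is early.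

How high is it? The calculation gives a 22.8 kcal/mol barrier in electronic energy above the minimum at the reactant end of the path at B3LYP-D3(BJ)/def2-SVP in the gas phase. A single-point energy on the same geometries gives a 28.7 kcal/mol barrier in electronic energy above the minimum at the reactant end of the path at ωB97M-V/def2-TZVP//B3LYP-D3(BJ)/def2-SVP in the gas phase. On the height: the blind forecast of 25.0 kcal/mol for the barrier in electronic energy above the minimum at the reactant end of the path at B3LYP-D3(BJ)/def2-SVP in the gas phase came out 2.2 kcal/mol too high.

Do the two bonds change side by side? The calculation finds that O8-C5 reaches half of its change at 38% of the stretch of the path in which the bonds change, while C2-C3 reaches half of its change at 59% of that stretch. On the sequence: the blind forecast that O8-C5 would change before C2-C3 along the path holds: along the path C2-C3 lags behind O8-C5.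

Is there a halt anywhere between the two ends? On the shape of the path: the forecast that the path would run in one stage holds: the path runs in one stage.

What remains is the product end, where the thing to look at is the contact of C2 with C3 and the distance from O8 to C5. The calculation gives that at 96% of the stretch of the path in which the bonds change the electronic energy at B3LYP-D3(BJ)/def2-SVP in the gas phase is -6.3 kcal/mol above the minimum at the reactant end of the path, with C2-C3 at 1.66 Å (bond order 0.90), O8-C5 at 2.42 Å (0.04).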